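`O=C1CC[N+:6](=[CH2:9])[N-:4]1.CC(=O)[C:3](C)=[CH2:5]`

The bonds to be made and broken run among the labelled atoms N4, N6, C9, C3 and C5 in `O=C1CC[N+:6](=[CH2:9])[N-:4]1.CC(=O)[C:3](C)=[CH2:5]>>CC(=O)[C@@:3]1(C)[CH2:9][N:6]2CCC(=O)[N:4]2[CH2:5]1`.

The step drawn here, read from left to right, is a 1,3-dipolar cycloaddition of an azomethine imine to an alkene.

What is the azomethine imine? Its ring has five members: N4, N6, two methylene carbons and a carbonyl carbon, with N4 bonded to the carbonyl carbon and N6 to a methylene carbon. N6 carries the formal positive charge and a double bond to C9, a methylene carbon outside the ring. N4 carries the formal negative charge.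

What is the alkene? It is an open-chain ketone. C3 carries a methyl group and an acetyl group and is double-bonded to C5, a terminal methylene carbon.

Which bonds change? Two bonds form, C9-C3 and N4-C5. C9-N6 drops to a single bond, and C3-C5 drops to a single bond.

What does the product look like? In `CC(=O)[C@@:3]1(C)[CH2:9][N:6]2CCC(=O)[N:4]2[CH2:5]1` a second five-membered ring runs through C3, C9, N6, N4 and C5, and it shares both nitrogens with the first ring. N4 and N6 carry no formal charge there. C3 is drawn as a stereocentre, with its methyl and acetyl groups beside C9 and C5.

Every structure stays as optimised in the gas phase; a solvent model changes the energy alone; one level serves throughout, B3LYP-D3(BJ)/def2-SVP, and the energies are electronic; the zero of every barrier is the separated molecules.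

In a conductor-like polarizable continuum model of acetonitrile this step's barrier is 7.0 kcal/mol; in the SMD (solvation model based on density) continuum model of acetonitrile it is 6.2 kcal/mol; the shift with the change of model is -0.8 kcal/mol.

Looking at all 247 counted steps of this class, a median shift of -0.7 kcal/mol is found, and a span of -1.2 kcal/mol to -0.4 kcal/mol for eight of ten; this step is one of the counted; it lies within that span.

When a further step of the class is taken up, the barrier in the conductor-like model of acetonitrile less 0.7 kcal/mol serves as the estimate of the one in the SMD model of acetonitrile; the margin on that is 0.5 kcal/mol, the span's greatest distance from the median; the margin is on the shift alone, not on how true either model is; at 0.5 kcal/mol the margin is over half of the median's 0.7 kcal/mol: the rule says which way the barrier shifts rather than how far.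

On the present step 7.0 kcal/mol less 0.7 kcal/mol comes out at 6.3 kcal/mol; the calculation in the SMD model of acetonitrile gives 6.2 kcal/mol, and that leaves 0.1 kcal/mol, inside the margin; with nothing taken off the gap would be 0.8 kcal/mol.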